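In `C[C:6]#[N+:9][CH2-:4].C[N:2]=[CH2:1]>>C[C:6]1=[N:9][CH2:4][N:2](C)[CH2:1]1`, two bonds have to be made, C6-C1 and C4-N2, and C1-N2 drops to a single bond. As drawn, from left to right, this step is a 1,3-dipolar cycloaddition of a nitrile ylide to an imine. The ylide `C[C:6]#[N+:9][CH2-:4]` is a chain of three heavy atoms: C6 carries a methyl group and a triple bond to N9, N9 bears a formal positive charge, and C4 is a methylene end with a formal negative charge. The imine `C[N:2]=[CH2:1]` has a methylene carbon, C1, double-bonded to N2, which carries a methyl group. C6-C1 joins the methyl-bearing carbon of the ylide to the imine carbon, and C4-N2 joins the ylide's methylene end to the imine nitrogen. The product `C[C:6]1=[N:9][CH2:4][N:2](C)[CH2:1]1` is an uncharged five-membered ring: the ylide's triple bond is now a double bond, and N2 bears three single bonds. Both barriers are electronic energies in the gas phase, counted from the separated molecules, on geometries from B3LYP-D3(BJ)/def2-SVP. 2.8 kcal/mol at B3LYP-D3(BJ)/def2-SVP, 4.4 kcal/mol at B3LYP-D3(BJ)/def2-TZVP: this step's barrier moves by +1.6 kcal/mol between the two. That move has a median of +1.7 kcal/mol in its class (30 steps computed alike) and runs from +1.3 kcal/mol to +2.7 kcal/mol in eight of ten: this step lies inside that span. Take the barrier at B3LYP-D3(BJ)/def2-SVP of a next step computed alike and add the median of its class; the barrier at B3LYP-D3(BJ)/def2-TZVP should lie within 1.0 kcal/mol of that: in the class itself that held for eight of ten or more of the steps. If nothing is added, this step's barrier at B3LYP-D3(BJ)/def2-SVP is 1.6 kcal/mol off the one at B3LYP-D3(BJ)/def2-TZVP; with the median added the sum reads 4.5 kcal/mol and misses by 0.1 kcal/mol: within the allowance. This step is one of the 30 steps counted.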